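Anyone who makes rings for a living knows this position: a drawing, a list of the bonds that change, and nothing else. The forecaster had exactly that, with the level and medium named, and it had no energy, no distance and no orbital from the calculation. The drawing is `C/[C:9](c1c(F)c(F)c(F)c(F)c1F)=[S+:6]\[O-:1].FC(F)(F)[C:5]#[CH:4]>>C[C@@:9]1(c2c(F)c(F)c(F)c(F)c2F)[S:6][O:1][C:5](C(F)(F)F)=[CH:4]1`. As drawn, from left to right, this step is a 1,3-dipolar cycloaddition of a sulfine (a thiocarbonyl oxide) to an alkyne. Partner A is `C/[C:9](=[S+:6]\[O-:1])c1c(F)c(F)c(F)c(F)c1F`, which bears O1, S6 and C9, and partner B is `[CH:4]#[C:5]C(F)(F)F`, which bears C4 and C5.

Reading the drawing, C9 carries a methyl group and a pentafluorophenyl ring, and S6 links C9 to O1. In the alkyne, C4 bears the hydrogen and C5 bears the trifluoromethyl group. Two bonds form, C9-C4 and O1-C5, and a five-membered ring closes through C9, S6, O1, C5 and C4. C9-S6 drops to a single bond, and C4-C5 goes from a triple to a double bond.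

The forecaster reasoned that the trifluoromethyl group should make partner B a poor nucleophile and a decent electrophile. It expected C4 to be the alkyne carbon open to attack, and it took C9, probably mistakenly, as the nucleophilic end of the dipole, which in a sulfine is usually the oxygen. The forecaster reasoned that the methyl and pentafluorophenyl groups on C9 should blunt that supposed nucleophilicity and push the C9-C4 distance somewhat longer. O1 was expected to meet C5 from a longer distance still. The forecaster judged that both partners should be electron-poor, and that the orbital gap should therefore be wide. It reasoned that the barrier should carry that cost and also the entropic cost of bringing two molecules together. The forecaster concluded that ring formation should release energy, and that the transition state should sit roughly midway between reactants and products.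

Now for the calculation: what follows is free energy (low modes after Grimme, 1 atm) at ωB97M-V/def2-TZVP on geometries from B3LYP-D3(BJ)/def2-SVP in the gas phase wherever nothing else is named, with each barrier counted from the separated molecules. The orbitals of the two molecules come up for inspection here. Partner A has the HOMO of partner A at -6.7 eV at B3LYP-D3(BJ)/def2-SVP and the LUMO of partner A at -2.8 eV at B3LYP-D3(BJ)/def2-SVP. Partner B has the HOMO of partner B at -8.9 eV at B3LYP-D3(BJ)/def2-SVP and the LUMO of partner B at -0.3 eV at B3LYP-D3(BJ)/def2-SVP. Across the pair, the gap from the HOMO of partner B to the LUMO of partner A at B3LYP-D3(BJ)/def2-SVP, 6.0 eV, is smaller than the gap from the HOMO of partner A to the LUMO of partner B at B3LYP-D3(BJ)/def2-SVP, 6.4 eV.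

Bending the two molecules into shape has its price, and the electronic distortion energy of partner B at B3LYP-D3(BJ)/def2-SVP in the gas phase, 10.2 kcal/mol, is smaller than that of partner A, 15.2 kcal/mol. The same structure has an electronic interaction energy of -12.9 kcal/mol between the two distorted partners at the transition state at B3LYP-D3(BJ)/def2-SVP in the gas phase. This saddle point carries a single imaginary frequency of 441i cm-1. For the electronic climb, the calculation arrives at a barrier in electronic energy above the separated molecules at B3LYP-D3(BJ)/def2-SVP in the gas phase that comes to 12.4 kcal/mol. The climb in free energy is the one to plan around, and here the computed path has a barrier in free energy (low modes after Grimme, 1 atm) above the separated molecules at ωB97M-V/def2-TZVP//B3LYP-D3(BJ)/def2-SVP in the gas phase that comes to 36.8 kcal/mol. The blind forecast of 26.0 kcal/mol for the barrier in free energy (low modes after Grimme, 1 atm) above the separated molecules at ωB97M-V/def2-TZVP//B3LYP-D3(BJ)/def2-SVP in the gas phase came out 10.8 kcal/mol too low. The step as a whole comes with a reaction energy of -34.5 kcal/mol in free energy (low modes after Grimme, 1 atm) between the separate, relaxed molecules of the two sides at ωB97M-V/def2-TZVP//B3LYP-D3(BJ)/def2-SVP in the gas phase.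

Next comes the geometry of the saddle point. The carbon-carbon contact shows a C9-C4 distance of 2.30 Å at the transition state, and the forecast of 2.28 Å for C9-C4 came out 0.02 Å too short, which counts as a hit. On the oxygen side, the optimised structure has an O1-C5 distance of 2.05 Å, and the forecast of 2.42 Å for O1-C5 came out 0.37 Å too long. The finished ring has a C9-C4 distance of 1.51 Å at the product end of the path and an O1-C5 distance of 1.35 Å.

How far have the bonds come at the saddle point? Charges are IAO charges and bond orders are Wiberg bond orders in the IAO basis, at B3LYP-D3(BJ)/def2-SVP. The two new bonds stand as C9-C4 with a bond order of 0.32 at the transition state and O1-C5 with a bond order of 0.32. The bonds of the starting framework read as C9-S6 with a bond order of 1.28, C4-C5 with a bond order of 2.48 and S6-O1 with a bond order of 1.15. Along the path the bonds change in one stage. C9-C4 makes up 49% of the stretching of the two forming bonds in the imaginary mode, and O1-C5 makes up 51% of the stretching of the two forming bonds in the imaginary mode. C9-C4 stands at 31% of its change in bond order at the transition state, and O1-C5 stands at 29% of its change in bond order. On average the two forming bonds stand at 30% of their change in bond order. The blind forecast that the transition state would be central does not hold: this is an early transition state.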